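`CCC(=O)[N-:8][N+:6](C)=[CH2:7].[CH:3]#[CH:1]`

The bonds to be made are C7-C3 and N8-C1, and the drawn bonds that lose one order are C7-N6 and C3-C1, in the reaction `CCC(=O)[N-:8][N+:6](C)=[CH2:7].[CH:3]#[CH:1]>>CCC(=O)[N:8]1[N:6](C)[CH2:7][CH:3]=[CH:1]1`. As drawn, from left to right, this step is a 1,3-dipolar cycloaddition of an azomethine imine to an alkyne. The azomethine imine `[CH2:7]=[N+:6](C)[N-:8]C(=O)CC` is an open chain of three reacting atoms. C7, a methylene end, is doubly bonded to N6, which carries the formal positive charge and a methyl group. N6 is singly bonded to N8, which carries the formal negative charge and is joined directly to the carbonyl carbon of a propanoyl group. The alkyne `[CH:3]#[CH:1]` is ethyne, a triple bond between C3 and C1 with one hydrogen on each carbon. C3 is the carbon that bonds to the methylene end, and C1 is the carbon that bonds to N8. C7-N6 drops to a single bond. The product `CCC(=O)[N:8]1[CH:1]=[CH:3][CH2:7][N:6]1C` contains a new five-membered ring with a double bond between C3 and C1 and no formal charges; N8 now bears C1 beside its propanoyl group, and C7 bears C3. Electronic energies in the gas phase, barriers from the separated molecules; both levels on geometries from B3LYP-D3(BJ)/def2-SVP. This step's barrier reads 12.8 kcal/mol at M06-2X/def2-TZVP and 12.3 kcal/mol at ωB97M-V/def2-TZVP, a move by -0.5 kcal/mol. Over 54 steps of the class, computed alike, that change has a median of -0.8 kcal/mol; its middle eight tenths run from -1.3 kcal/mol to -0.4 kcal/mol: this step lies inside that span. Take the barrier at M06-2X/def2-TZVP of a next step computed alike and add the median of its class; the barrier at ωB97M-V/def2-TZVP should lie within 0.5 kcal/mol of that: of the steps counted, eight of ten or more bear that out. If nothing is added, this step's barrier at M06-2X/def2-TZVP is 0.5 kcal/mol off the one at ωB97M-V/def2-TZVP; the class's median added gives a sum of 12.0 kcal/mol, 0.3 kcal/mol away: within the allowance. This step belongs to the 54 steps counted.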